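`[H]/N=[CH:8]/[O:9][CH2:1][O:7]C`

Two bonds have to break and one has to form in this step. C8-O9 breaks and C1-O7 breaks, while C8-O7 forms; the carbon-oxygen bond C1-O9 rises to a double bond. The reactant is `[H]/N=[CH:8]/[O:9][CH2:1][O:7]C`, in which the methylene carbon C1 stands between two oxygen atoms: O9, which is bound to the imine carbon C8, and O7, which carries a methyl group. The products are `[O:9]=[CH2:1]` and `[H]/N=[CH:8]/[O:7]C`. Read from the drawn structures, the methoxy oxygen O7 takes the place of O9 on C8, and the unit made of C1 and O9 departs as a molecule of its own. At the saddle point the reacting atoms C8, O9, C1 and O7 form a ring of four atoms.

The saddle point and the minima on both sides of it were optimised at B3LYP-D3(BJ)/def2-SVP in the gas phase; every other level discussed below is a single point on those structures. Two questions are open. How high is the barrier of this exchange at the level of the optimisation? And by how much does that number differ when other levels are applied to the same structures?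

A convention is needed at this point: unless something else is named, an energy here is an electronic energy at B3LYP-D3(BJ)/def2-SVP in the gas phase, and a barrier is counted from the minimum at the reactant end of the path. For the exchange at C8 the calculation finds a barrier in electronic energy above the minimum at the reactant end of the path at B3LYP-D3(BJ)/def2-SVP in the gas phase that comes to 61.6 kcal/mol. The energy balance between the two ends of the path is an 8.6 kcal/mol reaction energy in electronic energy between the minima at the two ends of the path at B3LYP-D3(BJ)/def2-SVP in the gas phase.

The nearest relative by name is the same level with its dispersion term left out. There the step has a barrier in electronic energy above the minimum at the reactant end of the path at B3LYP/def2-SVP//B3LYP-D3(BJ)/def2-SVP in the gas phase that comes to 62.8 kcal/mol, along with an 8.1 kcal/mol reaction energy in electronic energy between the minima at the two ends of the path at B3LYP/def2-SVP//B3LYP-D3(BJ)/def2-SVP in the gas phase. As to the contribution of that term, at B3LYP-D3(BJ)/def2-SVP, in electronic energy, the D3(BJ) dispersion term lowers the barrier, counted from the minimum at the reactant end of the path, by 1.2 kcal/mol.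

Next come the two levels with the triple-zeta basis set. One of them yields a barrier in electronic energy above the minimum at the reactant end of the path at M06-2X/def2-TZVP//B3LYP-D3(BJ)/def2-SVP in the gas phase that comes to 63.3 kcal/mol, and beside it stands a 10.9 kcal/mol reaction energy in electronic energy between the minima at the two ends of the path at M06-2X/def2-TZVP//B3LYP-D3(BJ)/def2-SVP in the gas phase. For the shift, set against B3LYP-D3(BJ)/def2-SVP, M06-2X/def2-TZVP//B3LYP-D3(BJ)/def2-SVP raises the barrier, counted from the minimum at the reactant end of the path, by 1.7 kcal/mol, both in electronic energy in the gas phase.

The remaining level assigns the step a barrier in electronic energy above the minimum at the reactant end of the path at ωB97M-V/def2-TZVP//B3LYP-D3(BJ)/def2-SVP in the gas phase that comes to 61.2 kcal/mol, and the balance of the two ends is a 9.2 kcal/mol reaction energy in electronic energy between the minima at the two ends of the path at ωB97M-V/def2-TZVP//B3LYP-D3(BJ)/def2-SVP in the gas phase. What this case shows is limited to these four levels and this one saddle point. Set against B3LYP-D3(BJ)/def2-SVP, ωB97M-V/def2-TZVP//B3LYP-D3(BJ)/def2-SVP moves the barrier, counted from the minimum at the reactant end of the path, by 0.4 kcal/mol, which counts as about the same, both in electronic energy in the gas phase.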